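`FC(F)[C:7]1=[CH:2][C:4](=[O:10])[C:3](=[O:6])[O:1]1>>FC(F)[C:7]([CH:2]=[C:4]=[O:10])=[O:1].[C-:3]#[O+:6]`

`C1CCC([C:7]2=[CH:2][C:4](=[O:10])[C:3](=[O:6])[O:1]2)C1>>C1CCC([C:7]([CH:2]=[C:4]=[O:10])=[O:1])C1.[C-:3]#[O+:6]`

The two reactions shown share their class: either one, taken from left to right as drawn, is a loss of carbon monoxide from a furan-2,3-dione to an alpha-oxoketene.

One group separates the two drawings: the difluoromethyl member carries a difluoromethyl group on C7, and the cyclopentyl member carries a cyclopentyl group on that atom. The left-hand side of each reaction is a single molecule with a five-membered ring. Its ring runs O1, C3, C4, C2, C7 and back to O1, with O6 on C3 and O10 on C4 as carbonyl oxygens. The right-hand side is two molecules: an open chain and carbon monoxide. Two bonds break, O1-C3 and C3-C4, and the ring is gone. C3 and O6 make up the carbon monoxide, where C3-O6 rises to a triple bond. In the chain, O1-C7 rises to a double bond, which makes C7 a ketone carbon. C4-C2 rises to a double bond and C2-C7 drops to a single bond, giving the ketene unit of C2, C4 and O10. No bond forms between atoms that are unbonded on the left. On both sides the changed group sits directly on C7, an atom whose bonds to O1 and C2 change.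

Neither kind of energy has structures of its own: structures and harmonic frequencies are those of B3LYP-D3(BJ)/def2-SVP; for both members the reaction energy is taken between the separate, relaxed molecules of the two sides, right-hand side less left-hand side; neither the level nor the medium changes: each number is a reaction energy at B3LYP-D3(BJ)/def2-SVP in the gas phase; two reaction energies within 1.0 kcal/mol of each other are too close to call; otherwise the more negative one is named as the lower; the conditions behind a free energy are an ideal gas at 1 atm for each molecule, and 298.15 K; two product molecules have more free motion than the one reactant had, and only the free energy counts that gain of entropy.

The difluoromethyl member's reaction energy in electronic energy amounts to 16.5 kcal/mol, the cyclopentyl member's to 20.5 kcal/mol: a difference of 4.0 kcal/mol, and the difluoromethyl member lies lower.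

In free energy the reaction energy of the difluoromethyl member is 0.8 kcal/mol and that of the cyclopentyl member 4.5 kcal/mol; the difference comes to 3.7 kcal/mol, and the lower value belongs to the difluoromethyl member.

Subtracting the difluoromethyl member's reaction energy from the cyclopentyl member's gives the energy of a formal exchange: the cyclopentyl member's reaction forwards, the difluoromethyl member's backwards.

From electronic energy to free energy, -15.7 kcal/mol is the shift of the difluoromethyl member's reaction energy and -16.0 kcal/mol that of the cyclopentyl member's: the difference goes from +4.0 kcal/mol to +3.7 kcal/mol, a change of 0.3 kcal/mol.

For 341 pairs from 235 reactions of the class, the median sizes are 15.7 kcal/mol for the shift of a reaction energy and 0.3 kcal/mol for the change of a difference; in eight pairs out of ten the change stays at 0.6 kcal/mol or less; a lower member is named in electronic energy in 196 pairs; in free energy that member stays lower in 188, gives way in none, and the call is too close in 8; that count includes this pair.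

If a further pair from the class is to be judged, carry the difference in electronic energy over unchanged; eight times out of ten the difference in free energy lies within 0.6 kcal/mol of that; the lower member stays the lower in 188 of 196 pairs that can be ranked; one reaction energy alone shifts by 15.7 kcal/mol in the median, at least double the 0.3 kcal/mol of a difference; what is measured is the change of the kind of energy, not the error of the harmonic treatment.

Carried over unchanged, this pair's difference would be off by 0.3 kcal/mol, within the 0.6 kcal/mol allowed; the difluoromethyl member stays the lower member, in electronic energy and in free energy.

How often such an estimate holds was counted on some computed cases of the class; for further cases it may hold less often.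

With the geometries unchanged, a better level, ωB97M-V/def2-TZVP, gives electronic reaction energies of +9.9 kcal/mol for the difluoromethyl member and +14.1 kcal/mol for the cyclopentyl member. In free energy that makes -5.8 kcal/mol for the difluoromethyl member, which is downhill, not uphill.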